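`CC1(N)N[C:9](C)(C)[C:4]1(C)[OH:6]>>CC(N)(N[CH:9](C)C)[C:4](C)=[O:6]`

The reactant is a four-membered ring of three carbons and one nitrogen, with a hydroxyl group on one ring carbon and two methyl groups on the neighbouring one. The product is an open chain with an acetyl group and an isopropyl group on nitrogen. C9-C4 breaks, O6-H6 breaks and C9-H6 forms.

The Wiberg bond orders (IAO basis, at B3LYP-D3(BJ)/def2-SVP) of the bonds that change, each at the reactant end of the path, at the transition state and at the product end: C9-H6 0.00, 0.20, 0.93; O6-H6 0.87, 0.27, 0.00; C9-C4 0.92, 0.44, 0.00; C4-O6 0.96, 1.09, 1.87.

H6 is the hydroxyl hydrogen, and C9 is the ring carbon with two methyl groups that lies between nitrogen and C4. For these bonds the calculation finds that at the transition state O6-H6, which breaks, has gone through 69% of its change in bond order, the most among the bonds that form or break, and C9-H6, which forms, through 22%, the least.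

Atom by atom, the IAO charge, at B3LYP-D3(BJ)/def2-SVP, in e at the reactant end of the path, the transition state, the product end: H6 0.34, 0.36, 0.10; O6 -0.54, -0.65, -0.41; C4 0.20, 0.30, 0.37; C9 0.13, 0.03, 0.03.

O6 is the hydroxyl oxygen on C4 and ends as the oxygen of the acetyl group. In the computed charges, at the transition state O6 is more negative than at the reactant end of the path, by 0.11 e, and than at the product end, by 0.24 e.

C9 becomes the central carbon of the isopropyl group. Along the path among the named atoms O6 and C9 have become more negative on the way to the transition state, by 0.11 e and 0.10 e, more than any other.

Taken together, the named atoms bear more charge, whatever its sign, at the transition state than at either end of the path.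

The Wiberg orders of an atom's own changing bonds, summed at the reactant end of the path, then at the transition state, then at the product end: O6 (O6-H6 and C4-O6): 1.83, 1.36, 1.87, with its lowest value at the transition state; C9 (C9-H6 and C9-C4): 0.92, 0.64, 0.93, with its lowest value at the transition state.

Lowest at the transition state, by 0.10 or more against both ends, in 95, neither lowest nor highest by that much in 5, highest in 0: that is how the sum of the orders of an atom's changing bonds stands in every 100 named atoms, in the steps computed for this set as this one was, that have two or more such bonds and are more negative at the transition state than at either end of the path; O6 is among the 95 with the lowest sum at the transition state.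

The four reacting atoms H6, O6, C4 and C9 make up the ring at the transition state, and passing through it has a 74.7 kcal/mol barrier in electronic energy above the minimum at the reactant end of the path at ωB97M-V/def2-TZVP//B3LYP-D3(BJ)/def2-SVP in the gas phase.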